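`C/[C:5](N)=[C:8](/C)[CH:9](O)[OH:4]`

Which groups sit at the reacting atoms? C5 carries a methyl group and an amino group, and a double bond joins it to C8, which carries a methyl group of its own. C9, the neighbour of C8, carries one hydrogen and two hydroxyl groups, and the oxygen of one of these is O4. The reaction as drawn is `C/[C:5](N)=[C:8](/C)[CH:9](O)[OH:4]>>C[C:5](N)([OH:4])/[C:8](C)=[CH:9]/O`.

Sorted by what happens to the bonds, this step stands with steps that start from one molecule, from two public data sets, recomputed alike, in which likewise a carbon-oxygen bond forms, a carbon-oxygen bond breaks, a carbon-carbon single bond becomes a double bond and a carbon-carbon double bond becomes a single bond. Of a structure only the changing bonds, and which of them have an atom in common, decide on membership; 10 non-hydrogen atoms is the largest member's size.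

What kind of molecule starts the step? The reactant is a single open-chain molecule, an enamine in which the alkene carbon C8 holds a carbon with two hydroxyl groups. C5, the other alkene carbon, is the one that bears the nitrogen.

Which bonds change, and between which atoms? The hydroxyl group of O4 changes carbon: C9-O4 breaks and C5-O4 forms. C8-C5 drops to a single bond, and C9-C8 rises to a double bond. At the saddle point the reacting atoms C5, C8, C9 and O4 form a ring of four atoms.

What is new in the product? The product `C/[C:8](=[CH:9]\O)[C:5](C)(N)[OH:4]` is an enol at C9, which now bears one hydroxyl group and its hydrogen, while C5 now bears a hydroxyl group beside its amino group.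

On geometries from B3LYP-D3(BJ)/def2-SVP throughout: electronic energies in the gas phase, with barriers from the minimum at the reactant end of the path.

Between B3LYP-D3(BJ)/def2-SVP and ωB97M-V/def2-TZVP this step's barrier moves by -0.4 kcal/mol: from 53.1 kcal/mol to 52.7 kcal/mol. The class's own record, 302 steps computed alike: a median move of +0.7 kcal/mol, eight of ten from -1.5 kcal/mol to +4.4 kcal/mol: this step lies inside that span. The class's median move, +0.7 kcal/mol, is smaller than the allowance, so it is the allowance that counts; take the barrier at B3LYP-D3(BJ)/def2-SVP of a next step computed alike and add the median of its class; the barrier at ωB97M-V/def2-TZVP should lie within 3.7 kcal/mol of that: of the steps counted, eight of ten or more bear that out. Left as it stands, this step's 53.1 kcal/mol at B3LYP-D3(BJ)/def2-SVP lies 0.4 kcal/mol from its barrier at ωB97M-V/def2-TZVP; with the median added the sum reads 53.8 kcal/mol and misses by 1.1 kcal/mol: within the allowance; here the barrier at B3LYP-D3(BJ)/def2-SVP taken as it is lies nearer than the sum. This step is one of the 302 steps counted.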